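Take a look at this reaction with me before we reason about anything: `C=C[C:7](C(=O)OC)=[N+:3]=[N-:2].C[C:9]#[C:6]C=O>>C=C[C@@:7]1(C(=O)OC)[N:3]=[N:2][C:9](C)=[C:6]1C=O`. The forecaster thought of C7 as the nucleophilic end of the diazo group, with N2 as its electrophilic terminus. The step drawn here, read from left to right, is a 1,3-dipolar cycloaddition of a diazo compound to an alkyne. To keep the two molecules apart, note that partner A is `C=C[C:7](=[N+:3]=[N-:2])C(=O)OC`, which bears N2, N3 and C7, and partner B is `C[C:9]#[C:6]C=O`, which bears C6 and C9.

Now read the drawing with me. C7 bears a vinyl group and an ester group, C6 bears an aldehyde group, and C9 bears a methyl group. Two bonds form, C7-C6 and N2-C9, and the drawn product is a five-membered ring with two nitrogen atoms next to each other. C7 ends up as a quaternary carbon in that ring.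

What would you say about the barrier? The forecaster reasoned that the ester and vinyl groups would spread the negative charge on C7 and make this a sluggish dipole. It reasoned that the aldehyde on C6 would help by lowering the LUMO of the triple bond. The forecaster assumed that an alkyne would be a poorer dipolarophile than the matching alkene. The forecaster judged these pulls against one another and named a figure for the barrier.

And the two new bonds at the saddle point? The forecaster argued that electron density from C7 would flow toward C6, mistaking the carbon with the aldehyde for the alkyne's electrophilic end, which is really the far carbon, C9. It concluded that C7-C6 should be the shorter of the two, while N2-C9 would stay longer. What about the look of the transition state? The forecaster expected a strongly exothermic step, with two pi bonds turning into two sigma bonds. It concluded that the transition state should come early on the path.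

Now you open the calculation. What follows is electronic energy at ωB97M-V/def2-TZVP on geometries from B3LYP-D3(BJ)/def2-SVP in the gas phase, with each barrier counted from the separated molecules, wherever nothing else is named. What does the path look like? The path runs in one stage, and its saddle point has a single imaginary frequency of 419i cm-1.

How high is the climb? The first figure is a barrier of 13.9 kcal/mol in electronic energy above the separated molecules at B3LYP-D3(BJ)/def2-SVP in the gas phase. The second figure is a barrier of 19.0 kcal/mol in electronic energy above the separated molecules at ωB97M-V/def2-TZVP//B3LYP-D3(BJ)/def2-SVP in the gas phase. The blind forecast of 20.0 kcal/mol for the barrier in electronic energy above the separated molecules at ωB97M-V/def2-TZVP//B3LYP-D3(BJ)/def2-SVP in the gas phase proved 1.0 kcal/mol too high, which counts as a hit.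

Walk up to the saddle point itself and start with the bond between the two carbons. The optimised structure has C7-C6 at 2.35 Å at the transition state. The forecast of 2.25 Å for C7-C6 proved 0.10 Å too short, which counts as a hit. Turn now to the nitrogen end of the new ring. There the same structure has N2-C9 at 2.01 Å. The forecast of 2.45 Å for N2-C9 proved 0.44 Å too long. The guess that C7-C6 would be the shorter of the two forming bonds did not hold. Where do these distances end up? The finished ring has C7-C6 at 1.50 Å at the product end of the path and N2-C9 at 1.43 Å.

What does it cost to bend the partners into the shape of the saddle point? The electronic distortion energy of partner A at B3LYP-D3(BJ)/def2-SVP in the gas phase, 22.4 kcal/mol, is larger than that of partner B, 12.7 kcal/mol. Against that cost stands an electronic interaction energy of -21.3 kcal/mol between the two distorted partners at the transition state at B3LYP-D3(BJ)/def2-SVP in the gas phase. Which pair of frontier orbitals is the closer one? The gap from the HOMO of partner A to the LUMO of partner B at B3LYP-D3(BJ)/def2-SVP, 4.3 eV, is smaller than the gap from the HOMO of partner B to the LUMO of partner A at B3LYP-D3(BJ)/def2-SVP, 5.3 eV.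

Two definitions come in here. Bond orders are Wiberg bond orders in the IAO basis and charges are IAO charges, at B3LYP-D3(BJ)/def2-SVP. Which way does charge go? Partner A has given up 0.10 e of charge at the transition state, and partner B has taken up 0.10 e of charge at the transition state.

How far have the forming bonds come? The saddle point has C7-C6 with a bond order of 0.24 at the transition state and N2-C9 with a bond order of 0.40. Inside the ring you also find C7-N3 with a bond order of 1.24, C6-C9 with a bond order of 2.33 and N3-N2 with a bond order of 2.22. Measured against the two ends of the path, C7-C6 has made 25% of its change in bond order, and N2-C9 has made 37% of its change in bond order. On average the two forming bonds stand at 31% of their change in bond order. The blind forecast that the transition state would be early holds: this is an early transition state.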